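`CC(C)/[CH:9]=[S+:2]/[O-:4].FC(F)(F)C(F)(F)[CH:1]=[CH2:8]`

Question: how do the bonds change when this sulfine adds to this alkene, where on the path does the transition state lie, and how high is the barrier?

The ring of atoms in which the bonds change has five members, C9, S2, O4, C8 and C1, and the transition state is exo. The reaction as drawn is `CC(C)/[CH:9]=[S+:2]/[O-:4].FC(F)(F)C(F)(F)[CH:1]=[CH2:8]>>CC(C)[C@H:9]1[S:2][O:4][CH2:8][C@@H:1]1C(F)(F)C(F)(F)F`. As drawn, from left to right, this step is a 1,3-dipolar cycloaddition of a sulfine (a thiocarbonyl oxide) to an alkene.

Take the left side. In the sulfine, C9 carries an isopropyl group and one hydrogen and is drawn with a double bond to S2. S2 holds a positive formal charge and is bonded to O4, which holds a negative formal charge. In the alkene, C1 carries a pentafluoroethyl group and one hydrogen, and it is double-bonded to C8, the methylene end.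

Now the right side. C9 is bonded to C1 and O4 is bonded to C8, so two new bonds form, C9-C1 and O4-C8, and a ring closes. C9-S2 drops to a single bond, and C1-C8 drops to a single bond. S2-O4 is drawn single on both sides. The formal charges are gone from the right side. The ring of the product holds three carbons, one sulfur and one oxygen, with sulfur and oxygen as neighbours. The isopropyl and pentafluoroethyl groups stand on neighbouring ring carbons, C9 and C1.

This leaves open questions. Where along the path does the transition state lie, and how high does it stand? In how many stages do the bonds change, and do C9-C1 and O4-C8 change together or one after the other? Where does the energy stand on the product side of the saddle point?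

Two conventions hold for the answer. Unless something else is named, an energy here is an electronic energy at B3LYP-D3(BJ)/def2-SVP in the gas phase, and a barrier is counted from the complex of the two partners. The charges are IAO charges and the bond orders are of Wiberg's kind, in the IAO basis.

Going along the path from the reactant end, the thing to find is the saddle point. The transition state comes at 50% of the stretch of the path in which the bonds change. The distances to look at there are those of the two new bonds, C9-C1 and O4-C8. 50% into the stretch of the path in which the bonds change, the electronic energy at B3LYP-D3(BJ)/def2-SVP in the gas phase stands at 14.5 kcal/mol above the complex of the two partners; C9-C1 is 2.32 Å long (bond order 0.34), O4-C8 is 2.01 Å long (0.40). The climb to this saddle point comes out as a barrier of 14.5 kcal/mol in electronic energy above the complex of the two partners at B3LYP-D3(BJ)/def2-SVP in the gas phase. Right beside it stands a barrier of 23.2 kcal/mol in electronic energy above the complex of the two partners at ωB97M-V/def2-TZVP//B3LYP-D3(BJ)/def2-SVP in the gas phase.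

How far have the bond changes come at the saddle point? Judged by how far the bond changes have come, the transition state is early. And how many stages does the path hold? Along the path the bonds change in one stage. For the two new bonds, C9-C1 is half changed at 60% of the stretch of the path in which the bonds change, and O4-C8 is half changed at 56% of that stretch.

Next come the same two bonds on the product side of the saddle point. 99% into the stretch of the path in which the bonds change, the electronic energy at B3LYP-D3(BJ)/def2-SVP in the gas phase stands at 19.9 kcal/mol below the complex of the two partners; C9-C1 is 1.78 Å long (bond order 0.91), O4-C8 is 1.47 Å long (0.94). The point at 99% of that stretch is not the path's end: its energy stands 16.7 kcal/mol above the minimum at the product end of the path. The step has a reaction energy of -36.6 kcal/mol in electronic energy between the minima at the two ends of the path at B3LYP-D3(BJ)/def2-SVP in the gas phase. A basis as small as def2-SVP describes oxidised sulfur poorly. On the same geometries the more reliable ωB97M-V/def2-TZVP gives this step a reaction energy of -30.3 kcal/mol.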